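`CNC(=O)[C@H:8]([CH:1]=[CH2:2])[O:5][C:6](OC)=[CH2:4]`

The bond to be made, C4-C2, and the bond to be broken, O5-C8, are read from the labelled reaction `CNC(=O)[C@H:8]([CH:1]=[CH2:2])[O:5][C:6](OC)=[CH2:4]>>CNC(=O)/[CH:8]=[CH:1]/[CH2:2][CH2:4][C:6](OC)=[O:5]`. As drawn, from left to right, this step is a Claisen-type [3,3]-sigmatropic rearrangement of an allyl vinyl or allyl aryl ether, sulfide or amine.

The reactant is an open-chain molecule in which O5 links two carbon fragments. On one side of O5 stands C8, a stereocentre that carries one hydrogen, the methylamide group through its carbonyl carbon, and a vinyl group made of C1 and the terminal methylene carbon C2. On the other side stands C6, which carries a methoxy group and a double bond to a second terminal methylene carbon, C4. Read along the chain, the six reacting atoms run C4, C6, O5, C8, C1, C2, with a carbon-carbon double bond at each end. At the saddle point these atoms form a ring of six atoms, a chair.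

C4-C2 forms between the two methylene ends, and O5-C8 breaks in the same step. C6-O5 rises to a double bond while C4-C6 drops to a single bond. C8-C1 rises to a double bond while C1-C2 drops to a single bond. The product stays an open chain, with C2 and C4 now two neighbouring methylene groups. O5 is now the carbonyl oxygen of a methyl ester at C6. C8 is no longer a stereocentre: it carries the methylamide group and one hydrogen, and the double bond to C1 is drawn trans.

Electronic energies in the gas phase, barriers from the reactant at its lowest located minimum; both levels on geometries from B3LYP-D3(BJ)/def2-SVP. 21.1 kcal/mol at B3LYP/def2-SVP, 19.5 kcal/mol at B3LYP-D3(BJ)/def2-SVP: this step's barrier moves by -1.6 kcal/mol between the two. The class's own record, 2,091 steps computed alike: a median move of -3.3 kcal/mol, eight of ten from -5.2 kcal/mol to -1.6 kcal/mol: this step lies at the upper edge of that span. For a next step of this class computed alike: add the class's median to the barrier at B3LYP/def2-SVP and allow for 1.9 kcal/mol: so near the sum came to the barrier at B3LYP-D3(BJ)/def2-SVP in eight of ten or more of these steps. For this step too the sum came within the allowance: 17.8 kcal/mol, 1.7 kcal/mol from its barrier at B3LYP-D3(BJ)/def2-SVP.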